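What does the step `CC[C:7]#[N+:9][N-:6]C.C[Si](C)(C)[C:1]#[CH:5]>>CC[c:7]1[n:9][n:6](C)[cH:5][c:1]1[Si](C)(C)C` do to its atoms, and how high is its barrier? An ethyl group sits on C7 of the nitrile imine and a methyl group on its N6, with N9 between them; on the alkyne, a trimethylsilyl group sits on C1 and a hydrogen on C5. As drawn, from left to right, this step is a 1,3-dipolar cycloaddition of a nitrile imine to an alkyne. The nitrile imine offers a chain of three reacting atoms, C7, N9 and N6, with a triple bond C7-N9, a positive formal charge on N9 and a negative formal charge on N6. The alkyne offers two carbons, C1 and C5, joined by a triple bond, and C5 is its terminal carbon. Two bonds form: C7-C1 links the carbon bearing the ethyl group to the carbon bearing the silyl group, and N6-C5 links the methylated nitrogen to the carbon bearing the hydrogen. The product is an uncharged pyrazole with a five-membered ring of these five atoms. In it C7-N9 and C1-C5, each drawn triple in its reactant, are ring bonds. A solvent model enters by single points alone, on the geometries optimised in the gas phase; the level is B3LYP-D3(BJ)/def2-SVP throughout, and the kind of energy is electronic; the zero of every barrier is the separated molecules. In the gas phase this step's barrier is 2.4 kcal/mol; in a conductor-like polarizable continuum model of acetonitrile it is 4.2 kcal/mol; the shift with the change of medium is +1.8 kcal/mol. Taking the 341 counted steps of the class together, this change of medium moves the barrier by +2.1 kcal/mol in the median; +1.3 kcal/mol to +3.1 kcal/mol covers eight of ten steps; this step, itself counted, lies within that span. When a further step of the class is taken up, add 2.1 kcal/mol to its barrier in the gas phase to estimate the one in the conductor-like model of acetonitrile, in most cases within 1.0 kcal/mol, the span's greatest distance from the median; the margin takes up the spread of the shift: how near a continuum model comes to a real solvent is another matter. For the step at hand, 2.4 kcal/mol plus 2.1 kcal/mol gives 4.5 kcal/mol; the calculation in the conductor-like model of acetonitrile gives 4.2 kcal/mol; the two lie 0.3 kcal/mol apart, inside the margin; the barrier in the gas phase, left as it is, lies 1.8 kcal/mol from the value computed in the conductor-like model of acetonitrile.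

How often such an estimate holds was counted on some computed cases of the class; for further cases it may hold less often.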